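`CC(=O)[C@@H:9]1[CH2:7][C:8](c2ccccc2)=[N:1]1>>CC(=O)/[CH:9]=[N:1]\[C:8](c1ccccc1)=[CH2:7]`

`F[C@@H:9]1[CH2:7][C:8](c2ccccc2)=[N:1]1>>F/[CH:9]=[N:1]\[C:8](c1ccccc1)=[CH2:7]`

Taken from left to right as drawn, the one reaction is a four-electron ring opening of a 1-azetine and so is the other.

Both reactions rest on one skeleton: a four-membered ring of N1, C9, C7 and C8 on the left-hand side, with a phenyl group on C8 and a double bond between C8 and N1. The right-hand side of each is an open chain, with N1 between C9 and C8 and with C7 as a terminal methylene carbon on C8. Each side of each reaction is one molecule. The drawn change is the same in the acetyl member and in the fluoro member. The C7-C9 bond breaks, and the ring is gone with it. C7-C8 rises to a double bond. N1-C9 rises to a double bond. C8-N1 drops to a single bond. The one group that is changed stands on C9: an acetyl group in the acetyl member, a fluorine atom in the fluoro member. C9 is an atom whose bonds change, and the group sits directly on it on both sides. On the left-hand side C9 is a ring atom bonded to both C7 and N1; on the right-hand side it is the end of the chain, bonded to N1 and no longer to C7.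

Right-hand side less left-hand side, taken between the reactant and the product, each at its lowest located minimum: that is either member's reaction energy; a difference of 1.0 kcal/mol or less is too close to call; above that, the lower reaction energy is the more negative or less positive one; the structures of reactants and products were optimised once, in the gas phase, and both media use them; the four reaction energies are electronic energies, computed at B3LYP-D3(BJ)/def2-SVP.

In the gas phase the acetyl member shows a reaction energy of 1.5 kcal/mol, the fluoro member one of -5.7 kcal/mol; the difference comes to 7.2 kcal/mol, and the lower value belongs to the fluoro member.

For the reaction energy in a conductor-like polarizable continuum model of acetonitrile the calculation returns 2.6 kcal/mol for the acetyl member and -3.7 kcal/mol for the fluoro member: the fluoro member is lower in reaction energy by 6.3 kcal/mol.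

Run the fluoro member's reaction forwards and the acetyl member's backwards, on paper: the energy of that exchange is the fluoro member's reaction energy less the acetyl member's.

Putting the conductor-like model of acetonitrile in place of the gas phase shifts the acetyl member's reaction energy by +1.1 kcal/mol and the fluoro member's by +2.0 kcal/mol; the difference between the two changes by 0.9 kcal/mol, from -7.2 kcal/mol to -6.3 kcal/mol.

Within the class (313 counted pairs from 264 reactions), this change of medium shifts a reaction energy by 0.9 kcal/mol and the difference within a pair by 0.4 kcal/mol, median sizes; in eight pairs out of ten the difference changes by at most 0.8 kcal/mol; a lower member is named in the gas phase in 232 pairs; in the conductor-like model of acetonitrile that member stays lower in 218, gives way in none, and the call is too close in 14; that count includes this pair.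

On a further pair from this class, the difference in the gas phase is kept as the estimate in the conductor-like model of acetonitrile, with 0.8 kcal/mol either way covering eight cases out of ten; the ranking is kept in 218 of 232 ranked pairs; the 0.4 kcal/mol of a difference compares with 0.9 kcal/mol for a reaction energy on its own: at least double; agreement between the two settings is counted; the accuracy of the continuum model is a separate matter.

This pair: a change of 0.9 kcal/mol in the difference, outside the 0.8 kcal/mol that covers eight pairs in ten; the fluoro member stays the lower member, in the gas phase and in the conductor-like model of acetonitrile.

How often such an estimate holds was counted on some computed cases of the class; for further cases it may hold less often.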